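Let us take this case the way the forecaster had to take it. What could the forecaster see? The drawn structures, the list of bonds that change, and the method to be used. What could it not see? Any number from the calculation.

Here is the reactant, `C[C@@H](O)[CH2:4][CH:8]=O`. You have a methyl group on a stereocentre that also carries a hydroxyl group. Next to that stereocentre sits C4, and C4 is joined to the aldehyde carbon C8. The products are `C[C@@H](O)[CH:4]=[C:8]=O` and `[H][H]`. Read off what has to happen. C4-H4 breaks. C8-H8 breaks. H4-H8 forms, and the two hydrogens leave as one small molecule. C4-C8 rises to a double bond, so that C8 ends up doubly bonded on both sides. The four reacting atoms, C4, H4, H8 and C8, close a ring of four atoms at the transition state.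

Now, how did the forecaster think about it? The forecaster reasoned that a four-centre loss of two hydrogens from neighbouring carbons is forbidden by orbital symmetry, so that the barrier should be very high. It thought that the hydroxyl-bearing carbon next to C4 would give no real help. The forecaster argued that the step costs energy and that this cost would push the transition state toward the product side. From the forbidden character and that cost it expected a late transition state. What about the two bonds to hydrogen? Both should be considerably stretched, in the forecaster's view. The forecaster assumed that the carbonyl carbon releases its hydrogen more readily, in a hydride-like sense, so that C8-H8 should be stretched further than C4-H4.

That is the forecast. Let us turn to the calculation and begin with geometry. Take the bond at the alpha carbon. The optimised reactant has C4-H4 measuring 1.11 Å at the reactant end of the path, and the saddle point shows C4-H4 measuring 1.66 Å at the transition state. The forecast of 1.45 Å for C4-H4 came out 0.21 Å too short.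

And the aldehyde hydrogen? Its bond starts as C8-H8 measuring 1.13 Å at the reactant end of the path, and at the top of the path you find C8-H8 measuring 1.35 Å at the transition state. On this second distance, the forecast of 1.55 Å for C8-H8 came out 0.20 Å too long. Set the two side by side: C4-H4 at the transition state, 1.66 Å, is longer than C8-H8, 1.35 Å. The new bond between the hydrogens appears as H4-H8 measuring 1.04 Å at the transition state, and it ends as H4-H8 measuring 0.76 Å at the product end of the path.

How far has each bond come? For that you need a convention: by bond order is meant the Wiberg bond order in the IAO basis, by charge the IAO charge, at B3LYP-D3(BJ)/def2-SVP. With it, C4-H4 stands at 71% of its change in bond order at the transition state, while C8-H8 stands at 46% of its change in bond order. For the forming bond, H4-H8 stands at 30% of its change in bond order. The carbon-carbon link is found as C4-C8 with a bond order of 1.36. As a whole, the three forming and breaking bonds have made 49% of their change in bond order on average. Where does that place the saddle point along the path? The blind forecast that the transition state would be late does not hold: this is a central transition state.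

One more look at the path itself: the path has a single stage, with a synchronicity of 0.77 at the transition state.

Now the energy, and again a convention comes before the number: energies are given in electronic energy at ωB97M-V/def2-TZVP//B3LYP-D3(BJ)/def2-SVP in the gas phase, unless something else is named, and a barrier is counted from the minimum at the reactant end of the path. How high is the climb? The computed path has a barrier of 85.3 kcal/mol in electronic energy above the minimum at the reactant end of the path at ωB97M-V/def2-TZVP//B3LYP-D3(BJ)/def2-SVP in the gas phase. As for that height, the blind forecast of 86.0 kcal/mol for the barrier in electronic energy above the minimum at the reactant end of the path at ωB97M-V/def2-TZVP//B3LYP-D3(BJ)/def2-SVP in the gas phase came out 0.7 kcal/mol too high, which counts as a hit.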